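`O=[C:6]1[CH2:2][C@H:4](c2ccncc2)[O:3]1>>O=[C:6]=[O:3].c1cc([CH:4]=[CH2:2])ccn1`

`C[C@@H:4]1[CH2:2][C:6](=O)[O:3]1>>C[CH:4]=[CH2:2].O=[C:6]=[O:3]`

Each of the two reactions drawn here, read from left to right, is a loss of carbon dioxide from a beta-lactone ([2+2] cycloreversion to an alkene).

Single change between the two structures: the group on C4, a pyridine ring in the 4-pyridyl member, a methyl group in the methyl member. Both reactants are built on a four-membered ring of three carbons and one oxygen. Going round it: C6 is the carbonyl carbon, carrying its exocyclic oxygen; C6 is bonded to the ring oxygen O3 and to the methylene carbon C2; C2 is bonded to C4; C4 closes the ring back to O3. In the 4-pyridyl member, the pyridine ring is attached to C4 through the ring carbon opposite its nitrogen. For both members, two bonds break, C2-C6 and C4-O3, and no bond forms between atoms that start out unconnected. C2-C4 rises to a double bond, and O3-C6 rises to a double bond. The changed group sits directly on C4, a reacting atom: one end of the breaking C4-O3 bond. Products: carbon dioxide, made of C6, O3 and the exocyclic oxygen, for both members; the alkene is the one carrying the pyridine ring for the 4-pyridyl member, and propene for the methyl member.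

No structure is optimised anew for either level: the geometries are those of B3LYP-D3(BJ)/def2-SVP; the numbers compared are electronic energies in the gas phase; either member's barrier starts from the reactant at its lowest located minimum; gaps of 1.0 kcal/mol or less are left uncalled. At B3LYP-D3(BJ)/def2-SVP, the 4-pyridyl member has a barrier of 35.2 kcal/mol and the methyl member one of 37.1 kcal/mol: the two lie 1.9 kcal/mol apart, and the 4-pyridyl member has the lower barrier. At B3LYP-D3(BJ)/def2-TZVP the barrier is 31.7 kcal/mol for the 4-pyridyl member and 34.0 kcal/mol for the methyl member; between the two lies a gap of 2.3 kcal/mol, the 4-pyridyl member being the lower. The 4-pyridyl member's barrier moves by -3.5 kcal/mol from B3LYP-D3(BJ)/def2-SVP to B3LYP-D3(BJ)/def2-TZVP, the methyl member's by -3.1 kcal/mol; with its sign, as the methyl member's barrier less the 4-pyridyl member's, the gap reads +1.9 kcal/mol and then +2.3 kcal/mol: a move of 0.4 kcal/mol. Taking the counted pairs of the class together, 196 pairs of 106 reactions, a single barrier moves by a median of 3.4 kcal/mol, the gap of a pair by a median of 0.5 kcal/mol, signs left aside; eight of ten gaps stay within 1.0 kcal/mol; taken over the 151 pairs whose gap is called at B3LYP-D3(BJ)/def2-SVP: the same order at B3LYP-D3(BJ)/def2-TZVP in 140, the other order in none, too close to call in 11; this pair is one of those counted. As for a further pair of this class, the gap at B3LYP-D3(BJ)/def2-TZVP is estimated as the gap at B3LYP-D3(BJ)/def2-SVP, plus or minus 1.0 kcal/mol in eight cases of ten; against a gap's 0.5 kcal/mol, a barrier's own median move is 3.4 kcal/mol: twice as much or more; none of these numbers says how accurate either level is. For this pair the gap's move is 0.4 kcal/mol: within the 1.0 kcal/mol that covers eight cases of ten; and the order stands: the lower barrier is the 4-pyridyl member's at B3LYP-D3(BJ)/def2-SVP and at B3LYP-D3(BJ)/def2-TZVP.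

How often such an estimate holds was counted on some computed cases of the class; for further cases it may hold less often.

On the same geometries the more reliable ωB97M-V/def2-TZVP gives barriers of 42.0 kcal/mol for the 4-pyridyl member and 41.3 kcal/mol for the methyl member. By those values the two barriers are too close to rank.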